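`C/[N+:4]([O-:8])=[CH:1]/C1CC1.COC[CH:5]=[CH2:7]`

I start with the ring of five atoms in which the bonds change: C1, N4 and O8 on one partner, C5 and C7 on the other. The reaction as drawn: `C/[N+:4]([O-:8])=[CH:1]/C1CC1.COC[CH:5]=[CH2:7]>>COC[C@H:5]1[O:8][N:4](C)[C@@H:1](C2CC2)[CH2:7]1`. As drawn, from left to right, this step is a 1,3-dipolar cycloaddition of a nitrone to an alkene.

I read the nitrone. C1 is double-bonded to N4 and carries a hydrogen and the cyclopropyl group. N4 holds the formal positive charge and a methyl group. O8 is bonded to N4 and holds the formal negative charge. Now the alkene. C5 carries a hydrogen and the methoxymethyl group. C7 is the methylene end. C5 and C7 share the double bond.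

I draw the product in my head. C1 joins C7, and O8 joins C5. So two bonds form, C1-C7 and O8-C5. C1-N4 drops to a single bond. C7-C5 drops to a single bond. The product has a ring of five atoms: N4 bonded to O8, then C5, C7 and C1, which closes back on N4. The cyclopropyl group stays on C1, the methoxymethyl group on C5, the methyl group on N4. The formal charges on N4 and O8 are gone. The shape at the transition state is exo, with the methoxymethyl group as the reference group.

I settle my terms now. Here the level is B3LYP-D3(BJ)/def2-SVP in the gas phase, energies are told in electronic energy and a barrier is measured from the complex of the two partners, save where something else is named. By bond order is meant the Wiberg bond order in the IAO basis, by charge the IAO charge.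

I fix on two pairs of atoms, C1 with C7 and O8 with C5. 1% into the stretch of the path in which the bonds change, the electronic energy at B3LYP-D3(BJ)/def2-SVP in the gas phase stands at 4.2 kcal/mol above the complex of the two partners; C1-C7 is 2.78 Å long (bond order 0.05), O8-C5 is 2.57 Å long (0.06).

Where does the transition state lie? The transition state comes at 51% of the stretch of the path in which the bonds change. What do C1-C7 and O8-C5 look like at that point? 51% into the stretch of the path in which the bonds change, the electronic energy at B3LYP-D3(BJ)/def2-SVP in the gas phase stands at 14.2 kcal/mol above the complex of the two partners; C1-C7 is 2.16 Å long (bond order 0.41), O8-C5 is 2.12 Å long (0.34). How far have the two forming bonds moved there, counted in bond order? The two forming bonds have made 39% of their change in bond order at the transition state, on average: by that measure (under 40% early, over 60% late) it is early; where it lies on the way, in per cent of the stretch, is another measure.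

How high is this saddle point? The climb comes out as a 14.2 kcal/mol barrier above the complex of the two partners, in electronic energy at B3LYP-D3(BJ)/def2-SVP in the gas phase. Beside it stands a 17.3 kcal/mol barrier above the complex of the two partners, in electronic energy at ωB97M-V/def2-TZVP//B3LYP-D3(BJ)/def2-SVP in the gas phase.

I note the shape of the whole change. Along the path the bonds change in one stage.

Now the other side of the saddle point, with C1-C7 and O8-C5 again in view. 98% into the stretch of the path in which the bonds change, the electronic energy at B3LYP-D3(BJ)/def2-SVP in the gas phase stands at 13.9 kcal/mol below the complex of the two partners; C1-C7 is 1.60 Å long (bond order 0.94), O8-C5 is 1.60 Å long (0.85). The point at 98% of that stretch is not the path's end: its energy stands 7.3 kcal/mol above the minimum at the product end of the path. For the whole step the calculation gives a reaction energy that comes to -21.2 kcal/mol between the minima at the two ends of the path, in electronic energy at B3LYP-D3(BJ)/def2-SVP in the gas phase.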